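In `NN[C:5](=O)[C:3](=[O:8])[CH2:9]N>>[O+:8]#[C-:3].NN[C:5](=O)[CH2:9]N`, the bond C9-C5 has to be made, and the bonds C9-C3 and C5-C3 have to be broken. C3-O8 is drawn as a double bond in the reactant and as a triple bond in carbon monoxide. In the reactant, C3 carries O8 and is bonded to two carbons: C5, which holds its own oxygen and the chain of two nitrogens, and C9, the methylene carbon that bears the amino group. C3 leaves with O8, and the two carbons that it held are joined directly in the other product, where C5 and C9 keep their remaining groups. One molecule goes in and two come out. The saddle point of this step and the minima on both sides of it were optimised at B3LYP-D3(BJ)/def2-SVP in the gas phase. At the saddle point, C3, C5 and C9 form a ring of three atoms, and C3-O8 lies outside it. Every other level named here is a single point on these same structures. How high is the barrier to this step? Which sign does the reaction energy take? And how far do these numbers differ from one level to another? In what comes, energies are given in electronic energy at B3LYP-D3(BJ)/def2-SVP in the gas phase, unless something else is named, and a barrier is counted from the minimum at the reactant end of the path. The calculation finds a barrier of 63.7 kcal/mol in electronic energy above the minimum at the reactant end of the path at B3LYP-D3(BJ)/def2-SVP in the gas phase. For the step as a whole, it yields a 5.3 kcal/mol reaction energy in electronic energy between the minima at the two ends of the path at B3LYP-D3(BJ)/def2-SVP in the gas phase. Keeping the basis set, a single point gives a barrier of 65.1 kcal/mol in electronic energy above the minimum at the reactant end of the path at B3LYP/def2-SVP//B3LYP-D3(BJ)/def2-SVP in the gas phase. The same single point returns a 5.2 kcal/mol reaction energy in electronic energy between the minima at the two ends of the path at B3LYP/def2-SVP//B3LYP-D3(BJ)/def2-SVP in the gas phase. In electronic energy in the gas phase, the change from B3LYP-D3(BJ)/def2-SVP to B3LYP/def2-SVP//B3LYP-D3(BJ)/def2-SVP raises the barrier, counted from the minimum at the reactant end of the path, by 1.4 kcal/mol. Another level differs in both functional and basis set, and its single point comes to a barrier of 66.9 kcal/mol in electronic energy above the minimum at the reactant end of the path at ωB97M-V/def2-TZVP//B3LYP-D3(BJ)/def2-SVP in the gas phase. For the step as a whole, this single point returns a -2.1 kcal/mol reaction energy in electronic energy between the minima at the two ends of the path at ωB97M-V/def2-TZVP//B3LYP-D3(BJ)/def2-SVP in the gas phase. In electronic energy in the gas phase, the change from B3LYP-D3(BJ)/def2-SVP to ωB97M-V/def2-TZVP//B3LYP-D3(BJ)/def2-SVP raises the barrier, counted from the minimum at the reactant end of the path, by 3.2 kcal/mol.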